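`COC(=O)C[N+:1]([B-:8](F)(F)[CH2:9][CH:5]=[CH2:2])=[CH2:4]>>COC(=O)C[N:1]([B:8](F)F)[CH2:4][CH2:2][CH:5]=[CH2:9]`

`C[N+:1]([B-:8](F)(F)[CH2:9][CH:5]=[CH2:2])=[CH2:4]>>C[N:1]([B:8](F)F)[CH2:4][CH2:2][CH:5]=[CH2:9]`

Read from left to right, both reactions drawn here are of one class: each is a transfer of the allyl group from boron to the imine carbon within the adduct of an allylborane with an imine, over a ring of six, giving an aminoborane.

Single change between the drawings: N1 carries a (methoxycarbonyl)methyl group in the (methoxycarbonyl)methyl member and a plain methyl group in the methyl member. Everything else is identical, and one account covers both. In each reactant, N1 is doubly bonded to the methylene carbon C4 and has a formal plus charge. B8 is bonded to N1, holds two fluorines and has a formal minus charge. B8 also holds the allyl chain through C9, with C5 in the middle and C2 as the terminal methylene of the double bond. C2-C4 forms and C9-B8 breaks. In the same step C2-C5 drops to a single bond, C5-C9 rises to a double bond, and N1-C4 drops to a single bond. At the transition state the reacting atoms C2, C4, N1, B8, C9 and C5 form a ring of six atoms, a chair. The changed group hangs on N1, which keeps its three neighbours. The new bond ends on C4, the breaking bond starts from B8, and N1 is bonded directly to both. In the (methoxycarbonyl)methyl member, the ester carbonyl carbon is two bonds from N1. The products are neutral aminoboranes: N1 is bonded to B8, which keeps its two fluorines, to the changed group, and to the chain running C4, C2, C5, C9, with its double bond at C5-C9.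

The two barriers have the same kind of zero: the reactant at its lowest located minimum; both kinds of energy rest on the geometries computed at B3LYP-D3(BJ)/def2-SVP, and the harmonic frequencies are computed there too; a gap is called only where it is larger than 1.0 kcal/mol; the level B3LYP-D3(BJ)/def2-SVP and the gas phase apply to every barrier here; to get the zero-point-corrected energy, the harmonic vibrations' zero-point energy is added to the electronic energy.

In electronic energy, the (methoxycarbonyl)methyl member has a barrier of 4.4 kcal/mol and the methyl member one of 5.5 kcal/mol: the (methoxycarbonyl)methyl member has the lower barrier, by 1.1 kcal/mol.

In the zero-point-corrected energy the calculation gives 4.7 kcal/mol for the (methoxycarbonyl)methyl member and 5.9 kcal/mol for the methyl member; the gap is 1.2 kcal/mol, and the lower barrier is the (methoxycarbonyl)methyl member's.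

The barriers move by +0.3 kcal/mol for the (methoxycarbonyl)methyl member and by +0.4 kcal/mol for the methyl member between electronic energy and the zero-point-corrected energy; the methyl member's barrier less the (methoxycarbonyl)methyl member's makes a gap of +1.1 kcal/mol before the change and of +1.2 kcal/mol after, a move of 0.1 kcal/mol.

Taking the counted pairs of the class together, 182 pairs of 134 reactions, the sizes of the moves have these medians: 0.3 kcal/mol for a barrier, 0.1 kcal/mol for a gap; for eight of ten gaps the move is 0.2 kcal/mol or less; of the 117 pairs with a called gap in electronic energy the order is the same in the zero-point-corrected energy for 113, the other way round for none and too close to call for 4; this pair is one of those counted.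

With a further pair of the class in view, what the gap is in electronic energy serves as the estimate in the zero-point-corrected energy, and eight of ten stay within 0.2 kcal/mol of that; a single barrier is another matter: its median move, 0.3 kcal/mol, is at least twice the gap's, 0.1 kcal/mol; what is counted is what the change of the kind of energy does to a pair's gap, not the error of the harmonic treatment.

This pair's own move of the gap, 0.1 kcal/mol, lies within the 0.2 kcal/mol that covers eight cases of ten; and the order stands: the lower barrier is the (methoxycarbonyl)methyl member's in electronic energy and in the zero-point-corrected energy.

How often such an estimate holds was counted on some computed cases of the class; for further cases it may hold less often.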